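`[H]/[N:6]=[CH:5]/CC.C[C:2](C)([NH2:1])[CH3:3]`

C2 of tert-butylamine carries three methyl groups and the amino nitrogen N1, which bears two hydrogens; C5 of the imine of propanal carries an ethyl group and one hydrogen and is double-bonded to N6, which bears one hydrogen. The reaction joins these two neutral molecules, neither of which holds a ring as drawn: `[H]/[N:6]=[CH:5]/CC.C[C:2](C)([NH2:1])[CH3:3]>>C[C:2](C)=[NH:1].CC[CH:5]([NH2:6])[CH3:3]`. By its class are meant the steps of two public data sets, computed anew, that share its pattern of bonds formed, broken and changed in order between the same elements. Two bonds form and two break. On the amine side, C2-C3 breaks, which detaches one methyl group from C2, and N1-H1 breaks, which removes one of the two hydrogens from N1. On the imine side, C3-C5 forms, so that methyl group is now attached to C5, and H1-N6 forms, so that hydrogen is now attached to N6. In the same step, C2-N1 rises to a double bond and C5-N6 drops to a single bond. C3 is a methyl carbon on both sides of the equation. The two remaining methyl groups on C2, the ethyl group and the hydrogen on C5, and the second hydrogen on N1 hold no changing bond. At the saddle point the reacting atoms form a ring of six atoms, made up of C2, C3, C5, N6, H1 and N1. The products are the imine of acetone, `C[C:2](C)=[NH:1]`, in which C2 bears two methyl groups and N1 one hydrogen, and sec-butylamine, `CC[CH:5]([CH3:3])[NH2:6]`, in which C5 bears a methyl group, an ethyl group and a hydrogen and N6 two hydrogens. Geometries from B3LYP-D3(BJ)/def2-SVP; on them electronic energies in the gas phase, barriers from the separated molecules. This step's barrier is 76.1 kcal/mol at M06-2X/def2-TZVP and 77.6 kcal/mol at ωB97M-V/def2-TZVP: it moves by +1.5 kcal/mol. Among the 88 steps of its class computed alike the median move is +1.9 kcal/mol; between +0.4 kcal/mol and +2.6 kcal/mol lie eight of ten: this step lies inside that span. For a next step of this class computed alike: add the class's median to the barrier at M06-2X/def2-TZVP and allow for 1.5 kcal/mol: in eight of ten or more of these steps the sum lay that near the barrier at ωB97M-V/def2-TZVP. For this step too the sum came within the allowance: 78.0 kcal/mol, 0.4 kcal/mol from its barrier at ωB97M-V/def2-TZVP; with nothing added the two barriers lie 1.5 kcal/mol apart; this step is one of the 88 steps counted.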